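The bonds to make and break can be read straight off the drawing, `C[C:7](=[CH2:9])[C:3](F)=[CH2:6].Brc1ccc(C[CH:2]=[O:4])cc1>>C[C:7]1=[C:3](F)[CH2:6][O:4][C@@H:2](Cc2ccc(Br)cc2)[CH2:9]1`. C9-C2 forms and C6-O4 forms, and these two new bonds join the two methylene ends of the diene to the aldehyde group: C9 to the aldehyde carbon C2, C6 to the aldehyde oxygen O4. No bond breaks. C2-O4 drops to a single bond, C9-C7 drops to a single bond, C3-C6 drops to a single bond, and C7-C3 rises to a double bond. As drawn, from left to right, this step is a hetero-Diels-Alder reaction of a diene with a heterodienophile. Reading the product as drawn, the new ring has six members with O4 among them, and the methyl group on C7 and the fluorine on C3 end up on the ring double bond C7-C3. C2 keeps the para-bromobenzyl group and becomes a stereocentre.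

As a chemist planning around this ring, I want one thing from the calculation: what does it cost to get there? Before I quote a number, I also want to see how much it depends on the level. How high is the barrier at the level where the geometries were found? How far does it shift when only the basis set changes? And how far with another functional and another basis set?

The saddle point and the minima on both sides were optimised at B3LYP-D3(BJ)/def2-SVP. At the saddle point the reacting atoms form a ring of six atoms, and its shape is exo. The setting, unless another is named: electronic energy, B3LYP-D3(BJ)/def2-SVP, the gas phase, with a barrier measured from the separated molecules. For this step the calculation gives a barrier of 19.6 kcal/mol at B3LYP-D3(BJ)/def2-SVP in the gas phase, in electronic energy, above the separated molecules. The balance of the whole step is a -28.4 kcal/mol reaction energy at B3LYP-D3(BJ)/def2-SVP in the gas phase, in electronic energy, between the separate, relaxed molecules of the two sides.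

Now the basis set alone: B3LYP-D3(BJ)/def2-TZVP is a single point on those geometries. This single point brings a barrier of 23.6 kcal/mol at B3LYP-D3(BJ)/def2-TZVP//B3LYP-D3(BJ)/def2-SVP in the gas phase, in electronic energy, above the separated molecules. In electronic energy in the gas phase, the change from B3LYP-D3(BJ)/def2-SVP to B3LYP-D3(BJ)/def2-TZVP//B3LYP-D3(BJ)/def2-SVP raises the barrier, counted from the separated molecules, by 4.0 kcal/mol. Its balance for the whole step is a -21.3 kcal/mol reaction energy at B3LYP-D3(BJ)/def2-TZVP//B3LYP-D3(BJ)/def2-SVP in the gas phase, in electronic energy, between the separate, relaxed molecules of the two sides.

Then a level with another functional and another basis set: M06-2X/6-31G(d), again a single point on those geometries. Here the step shows a barrier of 22.6 kcal/mol at M06-2X/6-31G(d)//B3LYP-D3(BJ)/def2-SVP in the gas phase, in electronic energy, above the separated molecules. In electronic energy in the gas phase, the change from B3LYP-D3(BJ)/def2-SVP to M06-2X/6-31G(d)//B3LYP-D3(BJ)/def2-SVP raises the barrier, counted from the separated molecules, by 3.0 kcal/mol. The balance of the whole step comes to a -33.9 kcal/mol reaction energy at M06-2X/6-31G(d)//B3LYP-D3(BJ)/def2-SVP in the gas phase, in electronic energy, between the separate, relaxed molecules of the two sides.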